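`C[c:1]1[n:7][n:4][cH:9][n:3][n:11]1.[CH:8]#[CH:5]>>C[C@@:1]12[N:7]=[N:4][C@@H:9]([N:3]=[N:11]1)[CH:5]=[CH:8]2`

`C[c:1]1[n:7][n:4][cH:9][n:3][n:11]1.Cl[C:5]#[CH:8]>>C[C@@:1]12[N:7]=[N:4][C@@H:9]([N:3]=[N:11]1)[C:5](Cl)=[CH:8]2`

Each of the two reactions drawn here, read from left to right, is a Diels-Alder reaction of an azine with an alkyne.

The one change sits on C5: in the hydrogen member this alkyne carbon bears a hydrogen, and in the chloro member it bears a chlorine atom. The alkyne of the hydrogen member is acetylene, and that of the chloro member is chloroacetylene. Both alkynes meet the same partner, a methyl tetrazine: a six-membered ring of four nitrogens and two carbons, running C1, N7, N4, C9, N3, N11. C1 bears the methyl group and C9 a hydrogen, and these two carbons stand opposite each other in the ring. In both members two bonds form, C1-C8 and C9-C5, and none breaks outright. C8-C5 goes from a triple to a double bond. In the ring, C1-N7, C1-N11, N4-C9 and N3-C9 drop to single bonds, while N7-N4 and N11-N3 rise to double bonds. The changed group therefore stands directly on an atom that gains a bond, and C8 carries a hydrogen in both members. Each product is a bicycle with C1 and C9 as bridgeheads, joined by three two-atom bridges: N7-N4, N11-N3 and C8-C5. All four nitrogens are still in place.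

The barriers are given in electronic energy, all of them at B3LYP-D3(BJ)/def2-SVP; both members' barriers are counted from the separated molecules; both media use one set of geometries, optimised in the gas phase; at 1.0 kcal/mol or less a gap counts as too close to call.

For the hydrogen member the barrier in the gas phase is 14.2 kcal/mol, for the chloro member it is 15.7 kcal/mol: the hydrogen member has the lower barrier, by 1.5 kcal/mol.

The hydrogen member's barrier stands at 14.2 kcal/mol and the chloro member's at 16.1 kcal/mol in a conductor-like polarizable continuum model of toluene, a gap of 1.9 kcal/mol with the hydrogen member as the lower.

The barriers move by 0.0 kcal/mol for the hydrogen member and by +0.4 kcal/mol for the chloro member between the gas phase and the conductor-like model of toluene; the chloro member's barrier less the hydrogen member's makes a gap of +1.5 kcal/mol before the change and of +1.9 kcal/mol after, a move of 0.4 kcal/mol.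

Across 150 counted pairs of 119 reactions in this class, a barrier's move has a median size of 0.2 kcal/mol, a gap's move one of 0.2 kcal/mol, and eight of ten gaps move by no more than 0.5 kcal/mol; of the 74 pairs with a called gap in the gas phase the order is the same in the conductor-like model of toluene for 60, the other way round for none and too close to call for 14; the class's count takes in this pair too.

Turning to a further pair of the class, the gap in the conductor-like model of toluene is estimated as the gap in the gas phase, plus or minus 0.5 kcal/mol in eight cases of ten; the barriers themselves move no further in this class: 0.2 kcal/mol in the median against 0.2 kcal/mol; the 0.5 kcal/mol comes from the spread of the gaps' moves and says nothing of the error of the continuum model.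

This pair's gap moves by 0.4 kcal/mol, within the allowance of 0.5 kcal/mol; the pair's order holds: the hydrogen member has the lower barrier in the gas phase and in the conductor-like model of toluene.

How often such an estimate holds was counted on some computed cases of the class; for further cases it may hold less often.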